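`CC(=O)[CH:5]=[N+:8]=[N-:4].CC(C)[C:9]#[CH:3]>>CC(=O)[C@@H:5]1[N:8]=[N:4][CH:3]=[C:9]1C(C)C`

`[CH2:5]=[N+:8]=[N-:4].CC(C)[C:9]#[CH:3]>>CC(C)[C:9]1=[CH:3][N:4]=[N:8][CH2:5]1`

Read from left to right, both reactions drawn here are of one class: each is a 1,3-dipolar cycloaddition of a diazo compound to an alkyne.

In both the acetyl member and the hydrogen member the alkyne is the same: a terminal alkyne whose triple bond joins C3, which carries one hydrogen, to C9, which carries an isopropyl group. The diazo unit is the same as well, a chain of three atoms, C5, N8 and N4, with C5 doubly bonded to the central N8, a formal positive charge on N8 and a formal negative charge on the terminal N4. Two new bonds form, C5-C9 and N4-C3, and these join the ends of the chain to the two alkyne carbons. C5-N8 drops to a single bond, and the triple bond C9-C3 becomes a double bond. As drawn, no bond breaks. The one group that is changed sits on C5, an atom that gains a bond: the acetyl member carries an acetyl group there beside one hydrogen, and the hydrogen member carries a second hydrogen; its diazo compound is diazomethane. Each product is a ring of five atoms, C5, N8, N4, C3 and C9, with the isopropyl group on C9. In the acetyl member's product C5 bears the acetyl group and is a stereocentre as drawn; in the hydrogen member's product C5 is a methylene carbon.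

Both members' barriers are counted from the separated molecules; two barriers that lie 1.0 kcal/mol or less apart count as too close to call; each structure is the one optimised at B3LYP-D3(BJ)/def2-SVP, whatever the level of its energy; every barrier below is an electronic energy in the gas phase. The barriers at B3LYP/def2-SVP are 22.4 kcal/mol for the acetyl member and 20.4 kcal/mol for the hydrogen member: the hydrogen member has the lower one, by 2.0 kcal/mol. The acetyl member comes to a barrier of 14.5 kcal/mol at B3LYP-D3(BJ)/def2-SVP, the hydrogen member to one of 14.9 kcal/mol: 0.4 kcal/mol apart, and so too close to call. The acetyl member's barrier moves by -7.9 kcal/mol from B3LYP/def2-SVP to B3LYP-D3(BJ)/def2-SVP, the hydrogen member's by -5.5 kcal/mol; taken as the hydrogen member's barrier less the acetyl member's, the gap is -2.0 kcal/mol at B3LYP/def2-SVP and +0.4 kcal/mol at B3LYP-D3(BJ)/def2-SVP, a move of 2.4 kcal/mol. Taking the counted pairs of the class together, 327 pairs of 313 reactions, the sizes of the moves have these medians: 6.9 kcal/mol for a barrier, 0.7 kcal/mol for a gap; for eight of ten gaps the move is 1.8 kcal/mol or less; 238 of the pairs have a gap that is called at B3LYP/def2-SVP: at B3LYP-D3(BJ)/def2-SVP the order is kept in 184 of these, turned round in 11 and too close to call in 43; the count holds this pair too. As for a further pair of this class, the gap at B3LYP-D3(BJ)/def2-SVP is usually found within 1.8 kcal/mol of the gap at B3LYP/def2-SVP; a single barrier is another matter: its median move, 6.9 kcal/mol, is at least twice the gap's, 0.7 kcal/mol; what is counted is how the change of level carries through a pair, not the error of either level. The gap of this pair moves by 2.4 kcal/mol, which lies beyond the 1.8 kcal/mol of eight in ten; the order of the two is called at B3LYP/def2-SVP and too close to call at B3LYP-D3(BJ)/def2-SVP.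

How often such an estimate holds was counted on some computed cases of the class; for further cases it may hold less often.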